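What did the forecaster have in front of it, and what was kept from it? It had the two drawn structures, `[H]/[O+:8]=[C-:1]\[CH:5](O)N(C)N` and `CN(N)/[C:5](O)=[CH:1]\[OH:8]`, the bonds that change, and the question. It had no energy, no length and no bond order.

The drawing itself says this. C1 carries a formal negative charge and is joined to O8, which carries a formal positive charge and its own hydrogen. C5, next to C1, bears H5, a hydroxyl group and the nitrogen of the methylhydrazino group. C5-H5 breaks. C1-H5 forms. C1, C5 and H5 make up the ring of three atoms in which this happens.

How was the height of the barrier reasoned out? The forecaster pictured H5 moving with its bonding pair toward a vacant orbital on C1. It reasoned that the oxygen on C1 should steady the reactant and slow the shift. The forecaster argued that C5 would become short of electrons as H5 leaves, and that its hydroxyl group and its nitrogen should ease that shortage. The forecaster concluded that the two effects would balance at a middling barrier.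

How was the place of the transition state reasoned out? The forecaster expected much energy to be released in the step. It reasoned that the transition state should therefore come early. H5 was expected to bridge the two carbons, with the old bond stretched somewhat and the new contact still long.

What has to be known to test this? The geometry comes before anything else. The calculation gives a saddle point with 1.42 Å for C1-H5 and 1.32 Å for C5-H5 at the transition state. For scale, the calculation gives C5-H5 measuring 1.11 Å at the reactant end of the path, and for the finished bond C1-H5 measuring 1.09 Å at the product end of the path. On the course of the path, the path runs in one stage.

How far have the two bonds changed at that point? A convention is needed for the answer: the charges are IAO charges and the bond orders are of Wiberg's kind, in the IAO basis, at B3LYP-D3(BJ)/def2-SVP. The calculation gives a bond order of 0.39 for C1-H5 at the transition state and a bond order of 0.48 for C5-H5. In shares of the whole change, on average the two forming and breaking bonds stand at 45% of their change in bond order. The calculation also gives a synchronicity of 0.94 at the transition state.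

What happens to the charge on C5? The calculation gives a charge of 0.15 e on C5 at the reactant end of the path. At the saddle point it gives a charge of 0.24 e on C5 at the transition state.

Now the energies, and again a convention comes before them: energies are given in electronic energy at ωB97M-V/def2-TZVP//B3LYP-D3(BJ)/def2-SVP in the gas phase, unless something else is named, and a barrier is counted from the minimum at the reactant end of the path. For the whole step the calculation gives a reaction energy of -44.5 kcal/mol in electronic energy between the minima at the two ends of the path at ωB97M-V/def2-TZVP//B3LYP-D3(BJ)/def2-SVP in the gas phase. How much does the barrier depend on the method chosen? By the calculation, on this one geometry the barrier in electronic energy above the minimum at the reactant end of the path in the gas phase comes to 20.9 kcal/mol at B3LYP-D3(BJ)/def2-SVP, 20.8 kcal/mol at M06-2X/def2-TZVP and 21.5 kcal/mol at ωB97M-V/def2-TZVP.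

The verdicts can now be taken item by item. On the barrier: the blind forecast of 22.0 kcal/mol for the barrier in electronic energy above the minimum at the reactant end of the path at ωB97M-V/def2-TZVP//B3LYP-D3(BJ)/def2-SVP in the gas phase came out 0.5 kcal/mol too high, which counts as a hit. On the forming bond: the blind forecast of 1.40 Å for C1-H5 at the transition state came out 0.02 Å too short, which counts as a hit. On the breaking bond: the forecast of 1.28 Å for C5-H5 came out 0.04 Å too short, which counts as a hit. On the place of the saddle point along the path: the blind forecast that the transition state would be early does not hold: this is a central transition state.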